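`c1c[cH:2][c:1]([c:4](c1)[O:3]C)-[c:9]1[c:6]([Cl:10])cc(c[cH:7]1)NC(c1c(C(O)=O)scc1)=O`

The part that moves is C1-C9, the single bond joining a benzene ring to a second benzene ring, and your question was what it costs to swing one ring about that bond. Here is the molecule: `c1c[cH:2][c:1]([c:4](c1)[O:3]C)-[c:9]1[c:6]([Cl:10])cc(c[cH:7]1)NC(c1c(C(O)=O)scc1)=O`. No bond forms or breaks: this is the passage of two linked aromatic rings through a common plane. Of the four atoms beside the axis, C4 bears a methoxy group, C2 bears a hydrogen, C6 bears a chlorine and C7 bears a hydrogen. Behind both energies and geometries stands the neural network potential OrbMol v2. The ring carbon opposite C9 carries an amide nitrogen, and the amide leads to a thiophene bearing a carboxylic acid. Going through the plane brings C4 past C7 and C2 past C6.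

The forecaster, given only the drawing and the motion, took this passage as the favourable one, with the methoxy oxygen against H7 and the chlorine against H2, and set aside the much worse arrangement that would press chlorine against oxygen. Each ring therefore seemed to face one substituent-to-hydrogen clash at the top, on top of the usual crowding of a flat biaryl. The forecaster judged chlorine the larger partner, thought its contact with H2 would dominate, and pictured the ring bonds splaying outward and the central bond stretching to relieve it. The oxygen seemed compact, with its methyl lying in the ring plane and pointing away from C1, and its tight contact with H7 looked mildly attractive in electrostatic terms. Conjugation regained across the central bond at planarity was thought to offset a little of the strain. The amide and the thiophene acid were taken as remote spectators, perhaps holding an internal hydrogen bond that stayed unchanged during the turn. The forecaster placed the barrier somewhat under that of two chlorines or two methyls, and pictured the rings well twisted at the start, as ortho groups on opposite rings ruled out any shallow twist.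

Take the energies first. The zero is the starting form, in gas-phase electronic energy. The computation finds a barrier of 13.6 kcal/mol. The path began from one starting conformer. The end minus the start is 0.0 kcal/mol, too little to call one the lower. The potential was built to copy ωB97M-V with def2-TZVPD. The guess of 7.0 kcal/mol for the barrier came out 6.6 kcal/mol too low.

Now turn to the shape. At the top of the barrier the twist of one ring against the other comes to 0°; it is about 70° in the starting form and about 65° in the final form. On the twist at the start the forecaster said 62°, which is about 8° too narrow. At the top of the barrier the dihedral angle C4-C1-C9-C6 comes to 180°.

Next come the contacts the forecast argued over, the oxygen side first. Where C4 passes C7, the nearest approach is O3···H7 at 1.91 Å. Where C2 passes C6, the nearest approach is H2···Cl10 at 2.20 Å. The forecast's picture of stretching and splaying can then be checked against the central bond and one ring angle. At the top of the barrier C1-C9 reads 1.51 Å; it is 1.49 Å in the starting form and 1.49 Å in the final form. The angle C1-C9-C7 passes from 121° through 120° at the top of the barrier to 120°. One last note for your reading of the drawing. The passage with C4 facing C6 was not computed.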